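On the ring of `COC(=O)[C:4]1=[C:5](c2cc(F)cc(F)c2)[CH2:9][O:8][C:2](=O)[CH2:6]1`, C4 carries a methyl ester group and C5 carries a difluorophenyl ring, and those two carbons share the ring's double bond. The drawn ring has six members. Next to C5 sits the methylene C9, bonded to the ring oxygen O8. Next to C4 sits the methylene C6, bonded to the carbonyl carbon C2, and C2 is joined to O8 as well. So the ester group stands on the neighbour of C6, and the aryl ring stands on the neighbour of C9.

The step as drawn is `COC(=O)[C:4]1=[C:5](c2cc(F)cc(F)c2)[CH2:9][O:8][C:2](=O)[CH2:6]1>>COC(=O)[C:4]([C:5](c1cc(F)cc(F)c1)=[CH2:9])=[CH2:6].O=[C:2]=[O:8]`. As drawn, from left to right, this step is a retro-hetero-Diels-Alder loss of carbon dioxide from a 3,6-dihydro-2-pyranone to a diene.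

Two bonds break, C6-C2 and C9-O8. C6-C4 rises to a double bond. C5-C9 rises to a double bond. O8-C2 rises to a double bond. C4-C5 drops to a single bond. On the right-hand side, C4 keeps the ester group and C5 keeps the aryl ring, and each of them now carries a terminal methylene. O8 and C2 leave with the carbonyl oxygen as carbon dioxide.

A chemist with only these drawings can still form a view, and a forecaster did just that. The forecaster pictured one transition state with no intermediate, which would make the path a single stage. The forecaster reasoned that the carbon-oxygen bond would be the weaker and the more polarised of the two bonds that break. It thought stretching C9-O8 would put positive character on C9 and, mistakenly, that this would pass on to C5 for the aryl ring to stabilise, though C5 is the middle carbon of the allyl unit and such charge spreads to C4 instead. It expected the ester group to help with the negative character left at C6. It concluded that C9-O8 would run ahead of C6-C2.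

The forecaster argued that carbon dioxide would have to get close to its linear shape before the energy turned down. It argued that the diene would have to form by then too. The transition state should then sit past the midpoint, on the product side. For the height, the forecaster reasoned that strong heating should be needed to drive carbon dioxide out of such a ring. It thought the ester group and the aryl ring should lower the barrier somewhat by conjugating with the diene being born.

Now to the path itself. For the energies that come next, unless something else is named, an energy here is an electronic energy at B3LYP-D3(BJ)/def2-SVP in the gas phase, and a barrier is counted from the minimum at the reactant end of the path. For the bonds, by bond order is meant the Wiberg bond order in the IAO basis. Take the overall shape of the path: the blind forecast that the path would run in one stage holds: the path runs in one stage.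

The bonds to look at are the pair that must break, C6-C2 and C9-O8. 3% into the stretch of the path in which the bonds change, the electronic energy at B3LYP-D3(BJ)/def2-SVP in the gas phase stands at 14.7 kcal/mol above the minimum at the reactant end of the path; C6-C2 is 1.53 Å long (bond order 0.94), C9-O8 is 1.60 Å long (0.85).

Next comes the top of the climb. Where does the transition state lie? The transition state lies at 53% of the stretch of the path in which the bonds change. On its place along the reaction: the blind forecast that the transition state would be late does not hold: judged by how far the bond changes have come, the transition state is central.

How high is that top? For the climb to the transition state, the calculation finds a 43.0 kcal/mol barrier in electronic energy above the minimum at the reactant end of the path at B3LYP-D3(BJ)/def2-SVP in the gas phase. Beside it stands a 48.5 kcal/mol barrier in electronic energy above the minimum at the reactant end of the path at ωB97M-V/def2-TZVP//B3LYP-D3(BJ)/def2-SVP in the gas phase. The blind forecast of 42.0 kcal/mol for the barrier in electronic energy above the minimum at the reactant end of the path at B3LYP-D3(BJ)/def2-SVP in the gas phase was 1.0 kcal/mol too low, which counts as a hit.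

Do the two bonds break together, or one after the other? Which of them has come further at the top? C9-O8 is further along than C6-C2 at the transition state. For the whole stretch, C9-O8 reaches half of its change at 42% of the stretch of the path in which the bonds change, and C6-C2 reaches half of its change at 59% of that stretch. On the sequence of the pair, the blind forecast that C9-O8 would change before C6-C2 along the path holds: along the path C9-O8 changes before C6-C2.

Past the top, the thing to look at is what remains of the same two bonds. 97% into the stretch of the path in which the bonds change, the electronic energy at B3LYP-D3(BJ)/def2-SVP in the gas phase stands at 21.5 kcal/mol above the minimum at the reactant end of the path; C6-C2 is 2.33 Å long (bond order 0.09), C9-O8 is 2.45 Å long (0.03). The point at 97% of that stretch is not the path's end: its energy stands 24.4 kcal/mol above the minimum at the product end of the path. The whole step comes to a reaction energy of -2.9 kcal/mol in electronic energy between the minima at the two ends of the path at B3LYP-D3(BJ)/def2-SVP in the gas phase.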